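Here is the step, and the place to begin is the groups on its reacting atoms: `CC[C@:1]1(c2ccccc2F)[CH2:6][C:9](=O)[O:5]1>>CC[C:1](c1ccccc1F)=[O:5].O=[C:9]=[CH2:6]`. As drawn, from left to right, this step is a [2+2] cycloreversion of a beta-lactone to a ketene and a carbonyl compound. What do you see at C1? It carries an ethyl group and an ortho-fluorophenyl group, and it is drawn with a defined configuration. And what lies next to it? C6 is a plain methylene carbon, and C9 is the carbonyl carbon of the lactone, joined to the ring oxygen O5. The reactant, `CC[C@:1]1(c2ccccc2F)[CH2:6][C:9](=O)[O:5]1`, is one molecule with a ring of four atoms. What stands on the other side? You find two molecules: the ketone `CC[C:1](=[O:5])c1ccccc1F` and the parent ketene, `[CH2:6]=[C:9]=O`. Which bonds are gone? Two bonds break, C6-C1 and O5-C9, and the ring opens at both. Where do the ring atoms end up? O5 stays with C1, and C6 stays with C9. What is new on the product side? No bond joins a pair of atoms that was unbonded in the lactone. C1-O5 rises to a double bond, the carbonyl group of the ketone. C6-C9 rises to a double bond, the carbon-carbon bond of ketene, with C6 as its methylene end. C1 is now a carbonyl carbon, and the ketone has no stereocentre.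

The geometries, the harmonic frequencies and the energies all come from one level, B3LYP-D3(BJ)/def2-SVP in the gas phase; the two reaction energies told here are taken between the separate, relaxed molecules of the two sides, as the product side's energy less the reactant side's; throughout this class one molecule becomes two; each species counts as an ideal gas at 1 atm, 298.15 K. In electronic energy the reaction energy is 27.5 kcal/mol, in free energy 10.0 kcal/mol: this step's correction comes to -17.5 kcal/mol. -13.9 kcal/mol is the entropy term by itself: splitting one molecule into two trades vibration for translation and rotation; the rest of the correction, -3.6 kcal/mol, is zero-point energy and thermal enthalpy. Leaving the class aside and counting all 8,144 computed steps in which one molecule becomes two, none larger than 24 non-hydrogen atoms, the median of the corrections is -15.1 kcal/mol and four in five fall between -17.1 kcal/mol and -13.3 kcal/mol; a step of an unknown class can go by this: take 15.1 kcal/mol off its electronic reaction energy, give or take 2.0 kcal/mol. That margin comes from the steps counted, most of which lose a small molecule, and does not hold for every class: many steps that split a molecule take off about 18 kcal/mol. Narrowed to this class (167 counted steps) the median correction is -17.5 kcal/mol and four in five fall between -18.4 kcal/mol and -16.9 kcal/mol; the step told here stands inside that range. On a further step of the class the estimate of the reaction energy in free energy is its electronic reaction energy less 17.5 kcal/mol, give or take 0.9 kcal/mol, as far as that range reaches from the median; the two margins come from how far the corrections scatter; the error of the level itself is in neither. Worked on this step, the rule by the count of molecules gives 12.4 kcal/mol; computed: 10.0 kcal/mol; 2.4 kcal/mol apart, outside the count's margin of 2.0 kcal/mol. With the class's median, 27.5 kcal/mol less 17.5 kcal/mol, the estimate for this step, 10.0 kcal/mol, meets the computed value to the tenth; here the class's rule comes nearer.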